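`CC(=O)[N-:5][N+:2](C)=[CH2:8].C/[CH:6]=[CH:4]\[N+](=O)[O-]>>CC(=O)[N:5]1[N:2](C)[CH2:8][C@H:6](C)[C@@H:4]1[N+](=O)[O-]`

`CC(=O)[N-:5][N+:2](C)=[CH2:8].C/[CH:6]=[CH:4]\C=O>>CC(=O)[N:5]1[N:2](C)[CH2:8][C@@H:6](C)[C@H:4]1C=O`

Each of the two reactions drawn here, read from left to right, is a 1,3-dipolar cycloaddition of an azomethine imine to an alkene.

Same in both: the azomethine imine, every atom of it, and the methyl end of the alkene. The azomethine imine has its reacting chain in N5, N2 and C8. N5 carries an acetyl group and the formal negative charge. N2 carries a methyl group and the formal positive charge, and it is double-bonded to the methylene carbon C8. In the alkene, C6 carries a methyl group and is double-bonded to C4, which carries one hydrogen and the group that varies.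

The bond changes are also shared. C8-C6 forms and N5-C4 forms, so each end of the azomethine imine gets tied to one alkene carbon. C8-N2 drops to a single bond, and C6-C4 drops to a single bond. No atom leaves either molecule.

The one change is the group on C4: a nitro group, bound through its nitrogen, in the nitro member, and a formyl group, bound through its carbon, in the formyl member. The group sits on a reacting atom: C4 is bonded to N5 in the product.

Each product is a saturated five-membered ring with two neighbouring nitrogens and three carbons. In it, N5 keeps the acetyl group, N2 and C6 keep their methyl groups, and C4 keeps the nitro group in the nitro member or the formyl group in the formyl member. The formal charges on N5 and N2 are gone.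

No lower barrier is named where the two lie within 1.0 kcal/mol; every barrier below is an electronic energy in the gas phase; each structure is the one optimised at B3LYP-D3(BJ)/def2-SVP, whatever the level of its energy; the zero of both barriers is the separated molecules.

At B3LYP-D3(BJ)/def2-SVP one finds a barrier of 2.5 kcal/mol for the nitro member and of 4.2 kcal/mol for the formyl member; between the two lies a gap of 1.7 kcal/mol, the nitro member being the lower.

The nitro member's barrier stands at 7.8 kcal/mol and the formyl member's at 8.2 kcal/mol at B3LYP-D3(BJ)/def2-TZVP, a gap of 0.4 kcal/mol: too close to call.

With the change of level the nitro member's barrier moves by +5.3 kcal/mol and the formyl member's by +4.0 kcal/mol; the gap, the formyl member's barrier less the nitro member's, goes from +1.7 kcal/mol to +0.4 kcal/mol: a move of 1.3 kcal/mol.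

For the 105 pairs counted in this class, which 134 reactions make up, the same change of level moves a barrier by 4.7 kcal/mol in the median and a pair's gap by 0.4 kcal/mol, sizes without sign; eight of ten gaps move by 0.8 kcal/mol or less; 79 of the pairs have a gap that is called at B3LYP-D3(BJ)/def2-SVP: at B3LYP-D3(BJ)/def2-TZVP the order is kept in 71 of these, turned round in 1 and too close to call in 7; the class's count takes in this pair too.

When a further pair of the class is taken up, the gap at B3LYP-D3(BJ)/def2-TZVP is usually found within 0.8 kcal/mol of the gap at B3LYP-D3(BJ)/def2-SVP; the barriers themselves move at least twice as far: 4.7 kcal/mol in the median against 0.4 kcal/mol; what is counted is what the change of level does to a pair's gap, not the error of either level.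

Worked on this pair: a move of 1.3 kcal/mol, beyond the allowance of 0.8 kcal/mol; the nitro member has the lower barrier at B3LYP-D3(BJ)/def2-SVP; at B3LYP-D3(BJ)/def2-TZVP the two are too close to call.

How often such an estimate holds was counted on some computed cases of the class; for further cases it may hold less often.

Each member's transition state is the exo one; the endo paths are not compared here.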